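`CO/[C:9](=[N:7]\C)[N-:4][N+:5]#[C:8]c1ccc(Br)cc1`

Start at the methoxy end of the open chain. C9 carries a methoxy group and is doubly bonded to N7, which carries a methyl group. C9 is also joined to N4, which bears the formal negative charge. N4 is joined to N5, which bears the formal positive charge and a triple bond to C8, and C8 carries a bromophenyl group. The reaction as drawn is `CO/[C:9](=[N:7]\C)[N-:4][N+:5]#[C:8]c1ccc(Br)cc1>>CO[c:9]1[n:7](C)[c:8](-c2ccc(Br)cc2)[n:5][n:4]1`.

The step drawn here, read from left to right, is a ring closure of an N-imidoyl nitrile imine to a 4H-1,2,4-triazole.

What has to happen? One bond forms, C8-N7, and it closes the ring. The product holds a five-membered ring of three nitrogens and two carbons, with the methoxy, methyl and bromophenyl groups still in place on it. Two things stay open: how high the saddle point on the way to that ring stands, and how the quoted height depends on the kind of energy and on the level.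

How high is the saddle point? What follows is electronic energy at ωB97M-V/def2-TZVP on geometries from B3LYP-D3(BJ)/def2-SVP in the gas phase, with each barrier counted from the reactant at its lowest located minimum, wherever nothing else is named. The step has a barrier of 4.7 kcal/mol in electronic energy above the reactant at its lowest located minimum at ωB97M-V/def2-TZVP//B3LYP-D3(BJ)/def2-SVP in the gas phase.

What becomes of that number when the kind of energy changes? With the zero-point energy included, the step shows a barrier of 4.3 kcal/mol in electronic energy with zero-point energy above the reactant at its lowest located minimum at ωB97M-V/def2-TZVP//B3LYP-D3(BJ)/def2-SVP in the gas phase. Passing to enthalpy, the calculation has a barrier of 3.8 kcal/mol in enthalpy above the reactant at its lowest located minimum at ωB97M-V/def2-TZVP//B3LYP-D3(BJ)/def2-SVP in the gas phase.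

The free energy of activation is the free energy of the saddle point minus that of the reactant, with the motions of both counted in. For this step the harmonic treatment yields a barrier of 5.1 kcal/mol in free energy (harmonic, 1 atm) above the reactant at its lowest located minimum at ωB97M-V/def2-TZVP//B3LYP-D3(BJ)/def2-SVP in the gas phase. With the low modes treated separately, the step has a barrier of 4.9 kcal/mol in free energy (low modes after Grimme, 1 atm) above the reactant at its lowest located minimum at ωB97M-V/def2-TZVP//B3LYP-D3(BJ)/def2-SVP in the gas phase.

Does the standard state matter here? The harmonic treatment now yields a barrier of 5.1 kcal/mol in free energy (harmonic, 1 M) above the reactant at its lowest located minimum at ωB97M-V/def2-TZVP//B3LYP-D3(BJ)/def2-SVP in the gas phase. The treatment of the low modes gives a barrier of 4.9 kcal/mol in free energy (low modes after Grimme, 1 M) above the reactant at its lowest located minimum at ωB97M-V/def2-TZVP//B3LYP-D3(BJ)/def2-SVP in the gas phase.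

How do the kinds compare on the level of the geometries? The barrier, counted from the reactant at its lowest located minimum, moves by 0.4 kcal/mol when electronic energy with zero-point energy takes the place of electronic energy at B3LYP-D3(BJ)/def2-SVP in the gas phase: the two values count as about the same. The barrier, counted from the reactant at its lowest located minimum, moves by 0.9 kcal/mol when enthalpy takes the place of electronic energy at B3LYP-D3(BJ)/def2-SVP in the gas phase: the two values count as about the same. The barrier, counted from the reactant at its lowest located minimum, moves by 0.4 kcal/mol when free energy (harmonic, 1 atm) takes the place of electronic energy at B3LYP-D3(BJ)/def2-SVP in the gas phase: the two values count as about the same. The barrier, counted from the reactant at its lowest located minimum, moves by 0.2 kcal/mol when free energy (low modes after Grimme, 1 atm) takes the place of electronic energy at B3LYP-D3(BJ)/def2-SVP in the gas phase: the two values count as about the same.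

And what happens when the structures stay put and the level of the energy changes? With the saddle point and the minima on both sides kept as optimised at B3LYP-D3(BJ)/def2-SVP, the barrier in electronic energy above the reactant at its lowest located minimum in the gas phase comes to 5.6 kcal/mol at B3LYP-D3(BJ)/def2-SVP, 6.1 kcal/mol at B3LYP/6-31G(d), 5.8 kcal/mol at PBE0-D3(BJ)/def2-SVP, 5.8 kcal/mol at ωB97X-D/def2-TZVP and 4.7 kcal/mol at ωB97M-V/def2-TZVP.

Each of these can then be set beside the level that produced the geometries. In electronic energy in the gas phase, the change from B3LYP-D3(BJ)/def2-SVP to B3LYP/6-31G(d)//B3LYP-D3(BJ)/def2-SVP moves the barrier, counted from the reactant at its lowest located minimum, by 0.5 kcal/mol: the two values count as about the same. In electronic energy in the gas phase, the change from B3LYP-D3(BJ)/def2-SVP to PBE0-D3(BJ)/def2-SVP//B3LYP-D3(BJ)/def2-SVP moves the barrier, counted from the reactant at its lowest located minimum, by 0.2 kcal/mol: the two values count as about the same. In electronic energy in the gas phase, the change from B3LYP-D3(BJ)/def2-SVP to ωB97X-D/def2-TZVP//B3LYP-D3(BJ)/def2-SVP moves the barrier, counted from the reactant at its lowest located minimum, by 0.2 kcal/mol: the two values count as about the same.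

Where does the step lead? The step has a reaction energy that comes to -58.9 kcal/mol in electronic energy between the minima at the two ends of the path at ωB97M-V/def2-TZVP//B3LYP-D3(BJ)/def2-SVP in the gas phase. It also has a reaction energy that comes to -51.1 kcal/mol in electronic energy between the minima at the two ends of the path at B3LYP-D3(BJ)/def2-SVP in the gas phase.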